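The methoxymethyl member: `COC[C:2]([S:8][CH2:6][CH:9]=[CH2:7])=[CH2:3]>>COC[C:2](=[S:8])[CH2:3][CH2:7][CH:9]=[CH2:6]`. The tert-butyl member: `CC(C)(C)[C:2]([S:8][CH2:6][CH:9]=[CH2:7])=[CH2:3]>>CC(C)(C)[C:2](=[S:8])[CH2:3][CH2:7][CH:9]=[CH2:6]`. As drawn, from left to right, either reaction is a Claisen-type [3,3]-sigmatropic rearrangement of an allyl vinyl or allyl aryl ether, sulfide or amine.

One group on C2 is the single change between the two structures: the methoxymethyl member carries a methoxymethyl group there, and the tert-butyl member carries a tert-butyl group. Apart from that group, the two starting sulfides are drawn alike. S8 carries an allyl chain, running from C6 through C9 to the terminal methylene C7. On its other side, S8 is bonded to the vinyl carbon C2, which is double-bonded to the terminal methylene C3. In both reactions, C3-C7 forms between the two methylene ends and S8-C6 breaks. The six atoms S8, C2, C3, C7, C9 and C6 make up the reacting ring. C2-S8 rises to a double bond, and C3-C2 drops to a single bond. On the allyl side, C6-C9 rises to a double bond, and C9-C7 drops to a single bond. The varied group sits on C2, which belongs to neither C3-C7 nor S8-C6. C2 is bonded to C3, one end of the new bond, and to S8, one end of the broken bond. Each product is a thioketone: S8 is double-bonded to C2, which holds the varied group and a butenyl chain running through C3, C7 and C9 to the terminal methylene C6.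

Both levels use one set of geometries, optimised at B3LYP-D3(BJ)/def2-SVP; either member's barrier starts from the reactant at its lowest located minimum; no lower barrier is named where the two lie within 1.0 kcal/mol; the kind of energy and the medium stay the same throughout: electronic energy, in the gas phase.

At B3LYP/def2-SVP, the methoxymethyl member has a barrier of 20.0 kcal/mol and the tert-butyl member one of 21.7 kcal/mol: the methoxymethyl member has the lower barrier, by 1.7 kcal/mol.

For the methoxymethyl member the barrier at B3LYP-D3(BJ)/def2-SVP is 18.2 kcal/mol, for the tert-butyl member it is 18.9 kcal/mol; with 0.7 kcal/mol between the two, the barriers are too close to call.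

With the change of level the methoxymethyl member's barrier moves by -1.8 kcal/mol and the tert-butyl member's by -2.8 kcal/mol; the tert-butyl member's barrier less the methoxymethyl member's makes a gap of +1.7 kcal/mol before the change and of +0.7 kcal/mol after, a move of 1.0 kcal/mol.

For the 1,500 pairs counted in this class, which 1,538 reactions make up, 3.3 kcal/mol is the median size of a barrier's move and 0.5 kcal/mol that of a gap's; eight of ten gaps move by 1.0 kcal/mol or less; of the 877 pairs whose gap is called at B3LYP/def2-SVP, the order at B3LYP-D3(BJ)/def2-SVP is the same in 732, the reverse in none and too close to call in 145; the count takes in this pair too.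

Should a further pair of this class come up, take the gap at B3LYP/def2-SVP as the estimate of the gap at B3LYP-D3(BJ)/def2-SVP, usually to within 1.0 kcal/mol; a barrier by itself moves by 3.3 kcal/mol in the median, at least twice as far as a gap (0.5 kcal/mol); none of these numbers says how accurate either level is.

This pair's gap moves by 1.0 kcal/mol, within the allowance of 1.0 kcal/mol; and the order that is called at B3LYP/def2-SVP cannot be called at B3LYP-D3(BJ)/def2-SVP.

How often such an estimate holds was counted on some computed cases of the class; for further cases it may hold less often.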